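I start from the drawing: `C/[C:6](C/[C:3](N)=[CH:2]\N)=[CH:9]/[CH3:4]>>C[C:6]1([CH:9]=[CH2:4])C[C:3]1(N)[CH2:2]N`. C3 carries an amino group and a double bond to C2. C2 carries the second amino group and one hydrogen. Next to C3 stands a methylene group, and that methylene links C3 to C6. C6 carries a methyl group and a double bond to C9. C9 carries one hydrogen and the methyl carbon C4, and H4 is one of the hydrogens on C4.

Now the other side. The drawn product holds a three-membered ring. Its corners are C3, C6 and the methylene that already joined them. C3 keeps its amino group and now carries C2 as a methylene with the second amino group. C6 keeps its methyl group and now carries a vinyl group made of C9 and C4.

I count the changes. Two bonds form: C2-H4 and C3-C6. One bond breaks: C4-H4. So H4 moves from C4 to C2. C4-C9 rises to a double bond. C6-C9 drops to a single bond. C3-C2 drops to a single bond. H4, C2, C3, C6, C9 and C4 make a ring of six atoms at the transition state.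

That settles the bookkeeping. Three questions stay open. Where on the path does the transition state lie? How high is the barrier? Do the bonds to H4 and the new ring bond change together, or one after the other?

Two conventions come next. Charges are IAO charges and bond orders are Wiberg bond orders in the IAO basis. Unless something else is named, an energy here is an electronic energy at B3LYP-D3(BJ)/def2-SVP in the gas phase, and a barrier is counted from the minimum at the reactant end of the path.

I walk the path from the reactant end. I stop at one point on the way up and look at three bonds: C2-H4, C4-H4 and C3-C6. At 26% of the stretch of the path in which the bonds change the electronic energy at B3LYP-D3(BJ)/def2-SVP in the gas phase is 41.0 kcal/mol above the minimum at the reactant end of the path, with C2-H4 at 1.35 Å (bond order 0.50), C3-C6 at 2.25 Å (0.20), C4-H4 at 1.49 Å (0.41).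

Now I locate the saddle point. The transition state comes at 28% of the stretch of the path in which the bonds change. I also want its position by the bonds themselves. Judged by how far the bond changes have come, the transition state is central.

How high is that saddle point? The calculation gives a barrier in electronic energy above the minimum at the reactant end of the path at B3LYP-D3(BJ)/def2-SVP in the gas phase that comes to 41.2 kcal/mol. Beside it stands a barrier in electronic energy above the minimum at the reactant end of the path at ωB97M-V/def2-TZVP//B3LYP-D3(BJ)/def2-SVP in the gas phase that comes to 48.0 kcal/mol.

On to the sequence. I take the two bonds to H4 as a pair. Along the path C4-H4 and C2-H4 change together. Where does the ring bond stand against them? Along the path C2-H4 changes before C3-C6. I pin that down with one place on the path for each new bond. C2-H4 is half changed at 26% of the stretch of the path in which the bonds change, and C3-C6 is half changed at 59% of that stretch. How many stages does the path have? The path has a single stage.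

I go on past the saddle point and look at the same three bonds again, with my eye on C3-C6 and on what remains of C4-H4. At 74% of the stretch of the path in which the bonds change the electronic energy at B3LYP-D3(BJ)/def2-SVP in the gas phase is 31.7 kcal/mol above the minimum at the reactant end of the path, with C2-H4 at 1.11 Å (bond order 0.89), C3-C6 at 1.96 Å (0.54), C4-H4 at 2.24 Å (0.04). The point at 74% of that stretch is not the path's end: its energy stands 17.1 kcal/mol above the minimum at the product end of the path. The calculation gives a reaction energy of 14.6 kcal/mol in electronic energy between the minima at the two ends of the path at B3LYP-D3(BJ)/def2-SVP in the gas phase.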